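How high is the barrier of the step `C[C:4]1=[CH:6][CH:3]=[C:7](c2ccc(Cl)cc2)[CH2:2][S:10](=O)(=O)[CH2:5]1>>C[C:4](/[CH:6]=[CH:3]\[C:7](c1ccc(Cl)cc1)=[CH2:2])=[CH2:5].O=[S:10]=O`, and what value does that barrier take in each kind of energy?

The bonds C2-S10 and C5-S10 have to break, and both of them belong to the sulfur atom S10, which leaves with its two oxygen atoms. No new bond has to form between atoms that were apart in the reactant. Along the carbon chain the drawn bonds change instead: C2-C7 rises to a double bond, C3-C6 rises to a double bond and C4-C5 rises to a double bond, while C7-C3 drops to a single bond and C6-C4 drops to a single bond. The reactant is a seven-membered ring of S10, C2, C7, C3, C6, C4 and C5, with a methyl group on C4 and a chlorophenyl group on C7. The step drawn here, read from left to right, is a cheletropic loss of sulfur dioxide from a 2,7-dihydrothiepine 1,1-dioxide to a hexa-1,3,5-triene whose middle double bond is cis along the chain.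

How high does the saddle point stand above the reactant? Which way does that number move when zero-point energy enters, when enthalpy takes the place of energy, and when free energy takes the place of enthalpy? What do the treatment of low modes and the standard state do to it? And where do the products lie relative to the reactant?

For all that comes next, the level is ωB97M-V/def2-TZVP//B3LYP-D3(BJ)/def2-SVP in the gas phase and the energies are given in electronic energy, unless something else is named; a barrier is counted from the reactant at its lowest located minimum. The step has a barrier in electronic energy above the reactant at its lowest located minimum at ωB97M-V/def2-TZVP//B3LYP-D3(BJ)/def2-SVP in the gas phase that comes to 39.7 kcal/mol. Zero-point energy is the next term to enter, and going from electronic energy to electronic energy with zero-point energy at B3LYP-D3(BJ)/def2-SVP in the gas phase lowers the barrier, counted from the reactant at its lowest located minimum, by 2.7 kcal/mol. With that term in place, the step has a barrier in electronic energy with zero-point energy above the reactant at its lowest located minimum at ωB97M-V/def2-TZVP//B3LYP-D3(BJ)/def2-SVP in the gas phase that comes to 37.0 kcal/mol.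

The enthalpy of activation is the difference in enthalpy between the transition state and the reactant: the electronic energy difference with the zero-point and thermal corrections included. The calculation places the step at a barrier in enthalpy above the reactant at its lowest located minimum at ωB97M-V/def2-TZVP//B3LYP-D3(BJ)/def2-SVP in the gas phase that comes to 37.6 kcal/mol.

Free energy comes next, and the harmonic treatment yields a barrier in free energy (harmonic, 1 atm) above the reactant at its lowest located minimum at ωB97M-V/def2-TZVP//B3LYP-D3(BJ)/def2-SVP in the gas phase that comes to 35.4 kcal/mol. Low modes treated by the other scheme yield a barrier in free energy (low modes after Grimme, 1 atm) above the reactant at its lowest located minimum at ωB97M-V/def2-TZVP//B3LYP-D3(BJ)/def2-SVP in the gas phase that comes to 35.9 kcal/mol. The standard state is the remaining choice, and with the other one the harmonic treatment yields a barrier in free energy (harmonic, 1 M) above the reactant at its lowest located minimum at ωB97M-V/def2-TZVP//B3LYP-D3(BJ)/def2-SVP in the gas phase that comes to 35.4 kcal/mol. With that same standard state, the low-mode treatment yields a barrier in free energy (low modes after Grimme, 1 M) above the reactant at its lowest located minimum at ωB97M-V/def2-TZVP//B3LYP-D3(BJ)/def2-SVP in the gas phase that comes to 35.9 kcal/mol.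

Where does the step lead? The step ends with a reaction energy of 23.7 kcal/mol in electronic energy between the minima at the two ends of the path at ωB97M-V/def2-TZVP//B3LYP-D3(BJ)/def2-SVP in the gas phase. The same path shows a reaction energy of 15.2 kcal/mol in electronic energy between the minima at the two ends of the path at B3LYP-D3(BJ)/def2-SVP in the gas phase.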